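What paths lead from `CC[c:1]1o[cH:4][cH:6][cH:5]1` and `N#Cc1cccc([CH:3]=[O:8])c1` to a bridged adduct, and how do their barriers compare?

All four paths share the same reacting atoms. In the five-membered ring, C1 carries the ethyl group, C4 carries a hydrogen, and both are bonded to the ring oxygen. The carbonyl group of the second molecule supplies C3 and O8. On every path two new bonds form, one at C1 and one at C4, and the carbonyl unit comes to bridge these two ring carbons. C3-O8 drops to a single bond. C4-C6 and C1-C5 drop to single bonds, and C5-C6 rises to a double bond. At each transition state the reacting atoms form a ring of six atoms.

The paths differ in two ways. One is the choice of bonds. The meta paths are drawn as `CC[c:1]1o[cH:4][cH:6][cH:5]1.N#Cc1cccc([CH:3]=[O:8])c1>>CC[C@:1]12O[C@H:4]([CH:6]=[CH:5]1)[C@@H:3](c1cccc(C#N)c1)[O:8]2`: C4-C3 forms and C1-O8 forms. On these paths C1 ends up bonded to two oxygens, the ring oxygen and O8, besides the ethyl group and C5, while C3, with its cyano-substituted ring, is joined to C4. The ortho paths are drawn as `CC[c:1]1o[cH:4][cH:6][cH:5]1.N#Cc1cccc([CH:3]=[O:8])c1>>CC[C@@:1]12O[C@@H:4]([CH:6]=[CH:5]1)[O:8][C@H:3]2c1cccc(C#N)c1`: C1-C3 forms and C4-O8 forms. Here C4 ends up bonded to both oxygens, and the carbon with the ethyl group is joined to the carbon with the cyano-substituted ring.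

The other difference is the name, endo or exo, which each choice of bonds can carry. That makes four paths. The endo meta path ends at `CC[C@]12C=C[C@H](O1)[C@@H](c1cccc(C#N)c1)O2`, the exo meta path at `CC[C@@]12C=C[C@@H](O1)[C@@H](c1cccc(C#N)c1)O2`, the endo ortho path at `CC[C@@]12C=C[C@@H](O[C@H]1c1cccc(C#N)c1)O2`, and the exo ortho path at `CC[C@@]12C=C[C@@H](O[C@@H]1c1cccc(C#N)c1)O2`.

The bond orders are of Wiberg's kind, in the IAO basis, at B3LYP-D3(BJ)/def2-SVP. How far have the new bonds come at each transition state? How high is each barrier? What goes with the barrier?

Starting with the bonds C4-C3 and C1-O8, the optimised structures have lengths of 1.88 Å for C4-C3 and 1.97 Å for C1-O8 at the transition state of the endo meta path, and the two forming bonds have made 54% of their change in bond order on average. Next comes lengths of 1.88 Å for C4-C3 and 1.97 Å for C1-O8 at the transition state of the exo meta path, and the two forming bonds have made 53% of their change in bond order on average.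

For the bonds C1-C3 and C4-O8, the calculation finds lengths of 1.91 Å for C1-C3 and 1.92 Å for C4-O8 at the transition state of the endo ortho path, and the two forming bonds have made 54% of their change in bond order on average. Then comes lengths of 1.96 Å for C1-C3 and 1.89 Å for C4-O8 at the transition state of the exo ortho path, and the two forming bonds have made 55% of their change in bond order on average.

Now the energies: the setting, unless another is named: electronic energy, ωB97M-V/def2-TZVP//B3LYP-D3(BJ)/def2-SVP, the gas phase, with a barrier measured from the separated molecules. How high are the four barriers? In rising order of the barrier in electronic energy above the separated molecules at ωB97M-V/def2-TZVP//B3LYP-D3(BJ)/def2-SVP in the gas phase: the endo meta path, 19.9 kcal/mol, and the exo meta path, 20.5 kcal/mol, about the same; the endo ortho path, 21.9 kcal/mol, and the exo ortho path, 22.7 kcal/mol, about the same.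

Between the two meta paths, the barrier in electronic energy above the separated molecules at ωB97M-V/def2-TZVP//B3LYP-D3(BJ)/def2-SVP in the gas phase of the exo meta path and that of the endo meta path lie 0.6 kcal/mol apart, which counts as about the same. The endo meta path and the exo meta path lie too close to name a winner.

Turning to the ortho paths, the barrier in electronic energy above the separated molecules at ωB97M-V/def2-TZVP//B3LYP-D3(BJ)/def2-SVP in the gas phase of the endo ortho path lies 2.0 kcal/mol above that of the endo meta path. The barrier in electronic energy above the separated molecules at ωB97M-V/def2-TZVP//B3LYP-D3(BJ)/def2-SVP in the gas phase of the exo ortho path lies 2.8 kcal/mol above that of the endo meta path. The spread comes out as a range of 2.8 kcal/mol between the lowest and the highest value of the barrier in electronic energy above the separated molecules at ωB97M-V/def2-TZVP//B3LYP-D3(BJ)/def2-SVP in the gas phase in the series.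

What sets the transition states apart in their shape? How evenly do the two new bonds form on each path? In rising order of the synchronicity at the transition state: the endo meta path, 0.81, and the exo meta path, 0.81, about the same; the endo ortho path, 0.87, and the exo ortho path, 0.90, about the same.

Which new bond has come further on the meta paths? C4-C3 is further along than C1-O8 at the transition state of the endo meta path, and at the transition state of the exo meta path, C1-O8 is less advanced than C4-C3.

Where along the path do the transition states stand? The transition state is central in all four paths.

The geometry calculation carries barriers of its own. It has a barrier of 19.5 kcal/mol in electronic energy above the separated molecules at B3LYP-D3(BJ)/def2-SVP in the gas phase on the endo meta path. Beside that stands a barrier of 20.3 kcal/mol in electronic energy above the separated molecules at B3LYP-D3(BJ)/def2-SVP in the gas phase on the exo meta path. Next comes a barrier of 21.4 kcal/mol in electronic energy above the separated molecules at B3LYP-D3(BJ)/def2-SVP in the gas phase on the endo ortho path. Then comes a barrier of 22.2 kcal/mol in electronic energy above the separated molecules at B3LYP-D3(BJ)/def2-SVP in the gas phase on the exo ortho path.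

The last quantity is the energy of the reaction itself. In rising order of the reaction energy in electronic energy between the separate, relaxed molecules of the two sides at ωB97M-V/def2-TZVP//B3LYP-D3(BJ)/def2-SVP in the gas phase: the endo meta path, 0.1 kcal/mol, and the exo meta path, 0.1 kcal/mol, about the same; the endo ortho path, 1.2 kcal/mol, and the exo ortho path, 1.3 kcal/mol, about the same. Does the reaction energy go along with the barrier here? Among the four paths, in every pair that differs in both, the lower barrier in electronic energy above the separated molecules at ωB97M-V/def2-TZVP//B3LYP-D3(BJ)/def2-SVP in the gas phase goes with the lower reaction energy between the separate, relaxed molecules of the two sides.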